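As drawn in `C1=N[CH2:9][C@@H:1]([OH:3])CO1>>C(=N/[CH3:9])/OC[CH:1]=[O:3]`, C1 carries a hydroxyl group, with O3 bonded to C1 and H3 bonded to O3, along with one hydrogen of its own, and next to it sits C9, a ring methylene carbon bonded to the ring nitrogen. What is called its class here: steps of two public data sets, computed anew, whose bonds form, break and change in order between the same elements and in the same pattern as this one's. The reactant is a neutral six-membered ring with one oxygen and one nitrogen among its ring atoms. Going round from C9: the nitrogen, a double bond from it to a ring carbon bearing one hydrogen, the ring oxygen on that carbon, a second methylene carbon, then C1, bonded back to C9. C1 is the one stereocentre in the drawing, and its three neighbours other than hydrogen are O3, C9 and the second methylene carbon. The product is an isomer of the reactant, so no atom enters or leaves. O3-H3 breaks and C9-H3 forms, which takes H3 from oxygen to carbon. C1-C9 breaks, and this opens the ring. O3-C1 rises to a double bond. At the saddle point the reacting atoms C1, C9, H3 and O3 form a ring of four atoms. What is new in the open-chain product: C9 is a methyl group on the nitrogen, and C1 is an aldehyde carbon bearing O3 and one hydrogen. The carbon-nitrogen double bond and the oxygen between the two chain ends appear on both sides as drawn. Gas phase, electronic energies, barriers from the minimum at the reactant end of the path; the geometries come from B3LYP-D3(BJ)/def2-SVP. -0.2 kcal/mol: by so much this step's barrier moves from B3LYP/def2-SVP, 90.1 kcal/mol, to B3LYP-D3(BJ)/def2-SVP, 89.9 kcal/mol. Eight of ten of the 194 steps of its class computed alike show a move between -0.4 kcal/mol and +0.4 kcal/mol, with a median of 0.0 kcal/mol: this step lies inside that span. Between B3LYP/def2-SVP and B3LYP-D3(BJ)/def2-SVP the class's median move is small, 0.0 kcal/mol: on a next step of this class computed alike it is the allowance that counts: 0.4 kcal/mol around the barrier at B3LYP/def2-SVP with the median added, as in eight of ten or more of these steps. This step's own sum, 90.1 kcal/mol, misses its barrier at B3LYP-D3(BJ)/def2-SVP by 0.2 kcal/mol: within the allowance; without the median added the miss is 0.2 kcal/mol; this step is one of the 194 steps counted.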